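At the reactant end of the path, before any bond has started to change, everything is still one closed ring with two neighbouring carbonyl groups in it. The step runs as `COC(=O)[C:8]1=[C:10](c2ccc(F)cc2)[N:9](C)[C:2](=[O:6])[C:5]1=[O:4]>>COC(=O)[C:8](/[C:10](c1ccc(F)cc1)=[N:9]/C)=[C:5]=[O:4].[C-:2]#[O+:6]`. As drawn, from left to right, this step is a loss of carbon monoxide from a pyrrole-2,3-dione to an imidoylketene.

Reading the reactant atom by atom helps here. The ring has five members. Starting at the nitrogen, it goes N9, C2, C5, C8, C10 and back to N9. C2 carries O6 as a carbonyl oxygen and C5 carries O4 the same way, so these two carbonyl carbons are directly bonded to each other. C8 and C10 are joined by the ring's one carbon-carbon double bond.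

Now the groups at the reacting atoms. N9 carries a methyl group, so the nitrogen is bonded to three carbons: C2, C10 and the methyl carbon. C8 carries a methyl ester group, attached through the ester's carbonyl carbon, and so the ester stands next to both C5 and C10. C10 carries a phenyl ring with fluorine at the para position. C2 and C5 carry no group of their own, just their oxygens and their ring neighbours.

Then the bonds. Two break, N9-C2 and C2-C5. Both of them are bonds to C2, so that carbon leaves the ring with O6 and becomes carbon monoxide, `[C-:2]#[O+:6]`, drawn with a negative carbon and a positive oxygen. C2-O6 rises to a triple bond. No bond forms between atoms that were unconnected in the reactant: the remaining changes are changes of order along the opened chain. N9-C10 rises to a double bond. C8-C10 drops to a single bond. C5-C8 rises to a double bond.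

What remains is the open-chain molecule `C/[N:9]=[C:10](/[C:8](=[C:5]=[O:4])C(=O)OC)c1ccc(F)cc1`. Its nitrogen N9 still has the methyl group and is now doubly bonded to C10. C10 still has the fluorophenyl ring and is singly bonded to C8. C8 still has the ester group and is doubly bonded to C5, and C5 is doubly bonded to O4, which makes the chain of C8, C5 and O4 the ketene unit.

Counted from the minimum at the reactant end of the path, the energies are electronic, at B3LYP-D3(BJ)/def2-SVP in the gas phase; how far a bond has come is measured by the share made of its change in Wiberg bond order from end to end of the path. The barrier comes to 46.0 kcal/mol, the reaction energy to +36.4 kcal/mol. The saddle point has N9-C2 at 2.11 Å (bond order 0.30) and C2-C5 at 2.27 Å (bond order 0.24). 73%: so far, on the mean, the two breaking bonds have come at the saddle point; over 49 steps of the class, computed alike, the median is 75%, and the middle eight tenths run from 71% to 78%: this step lies inside that span. Of these steps the half with a reaction energy of +39.7 kcal/mol or under has its saddle points at a median of 73%, the other half at 75%: in this class the bonds have come less far at the saddle points of the less uphill steps; this step is of the less uphill half. Its class beside two others computed alike, in the order of their median reaction energies; each gives that median and the median of how far the bonds have come at the saddle points: 65 steps of the kind a loss of carbon dioxide from a dioxazolone to an isocyanate (the Lossen type): -46.0 kcal/mol, 45%; 37 steps of the kind a transfer of two hydrogens from formic acid to an imine, drawn as one step: -17.3 kcal/mol, 50%; this step's own class, 49 steps: +39.7 kcal/mol, 75%. A next step of this step's class has 4 points to allow for around the class's median: eight of ten or more of its steps keep within that; less far the less uphill that next step is. B3LYP-D3(BJ)/def2-SVP puts this step's reaction energy too high: on the same geometries ωB97M-V/def2-TZVP gives +26.6 kcal/mol. At ωB97M-V/def2-TZVP the median reaction energy for this step's class would be about +31 kcal/mol in place of +39.7 kcal/mol.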